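`C[N:2]([C:4](=O)[O:5]N)[CH3:8]>>C[N:2]=[C:4]=O.N[O:5][CH3:8]` is the reaction as drawn. Is it the nitrogen of the dimethylamino group whose charge changes most toward the negative on the way to the transition state?

The reactant `C[N:2]([C:4](=O)[O:5]N)[CH3:8]` is a carbamate whose ester oxygen bears an amino group. The products are methyl isocyanate, `C[N:2]=[C:4]=O`, and the methoxyamine `N[O:5][CH3:8]`. C8-O5 forms, while C8-N2 breaks and C4-O5 breaks. For the methyl transfer the calculation finds that where the path ends, the product molecules lie side by side in one complex.

In e, and in the order reactant end of the path, transition state, product end, the labelled atoms bear these IAO charges, at B3LYP-D3(BJ)/def2-SVP: C8 -0.28, -0.18, -0.16; N2 -0.18, -0.38, -0.29; C4 0.54, 0.51, 0.50; O5 -0.28, -0.23, -0.33. N2 is the carbamate nitrogen, bonded to the carbonyl carbon C4 and to both methyl groups, and among the labelled atoms N2 has become more negative by 0.20 e on the way to the transition state, more than any other. C8 is the methyl carbon that leaves this nitrogen for the oxygen O5, and on the way to the transition state C8 has become more positive by 0.10 e: the largest such shift among the labelled atoms.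

Bond by bond, the Wiberg order (IAO basis, at B3LYP-D3(BJ)/def2-SVP) at the reactant end of the path, the transition state, the product end: C8-O5 0.01, 0.40, 0.98; C8-N2 1.00, 0.38, 0.00; C4-O5 1.00, 0.72, 0.02; N2-C4 1.19, 1.48, 2.02. The migrating methyl group is held by C8-N2 on one side, and the carbonyl carbon is tied to the aminooxy oxygen by C4-O5 on the other; of the bonds that form or break, C8-N2, which breaks, has come furthest at the transition state, 62% of its change in bond order, and C4-O5, which breaks, least, 28%. A synchronicity of 1 would mean that the bonds that form or break (C8-O5, C8-N2 and C4-O5) have all gone through the same share of their change in bond order at the transition state; it is 0.79, and the bonds that only change their order are not counted in it. Added up over the changing bonds that end at one atom, the Wiberg orders at the reactant end of the path, at the transition state and at the product end come to: N2 (C8-N2 and N2-C4): 2.19, 1.86, 2.02, lowest at the transition state; C8 (C8-O5 and C8-N2): 1.01, 0.78, 0.98, lowest at the transition state. For this transfer of a methyl group from nitrogen to oxygen across the carbamate, the computed path has a barrier of 90.1 kcal/mol in electronic energy above the minimum at the reactant end of the path at ωB97M-V/def2-TZVP//B3LYP-D3(BJ)/def2-SVP in the gas phase.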